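Each partner has a carbon holding one hydrogen and two heteroatoms. In `[H]/[N:6]=[CH:9]/NC`, C9 carries a hydrogen, a methylamino group and a double bond to N6, and N6 carries a hydrogen. In `C[NH:1][CH:3]=O`, C3 carries a hydrogen and a carbonyl oxygen and is singly bonded to N1, which carries a hydrogen and a methyl group. The reaction as drawn is `[H]/[N:6]=[CH:9]/NC.C[NH:1][CH:3]=O>>CN[CH:9]([NH:6][NH:1]C)[CH:3]=O`. Sorted by what happens to the bonds, this step stands with steps that start from two molecules, from a public data set, recomputed at one level, in which likewise a carbon-carbon bond forms, a nitrogen-nitrogen bond forms, a carbon-nitrogen bond breaks and a carbon-nitrogen double bond becomes a single bond. The sorting looks at the changing bonds and at which of them share an atom, at nothing beyond in the molecules; the members hold up to 10 non-hydrogen atoms. The partner holding C9 is an amidine, and the partner holding C3 is a formamide with a methyl group on nitrogen. The N1-C3 bond breaks, which parts the formyl group from N1. The C3-C9 bond forms, joining the formyl carbon to the amidine carbon. The N1-N6 bond forms, joining two nitrogens from different partners. The C9-N6 double bond drops to a single bond. At the saddle point, N1, C3, C9 and N6 form a ring of four atoms. In the product `CN[CH:9]([NH:6][NH:1]C)[CH:3]=O`, C9 now bears the formyl group, the methylamino group, N6 and a hydrogen, while N6 bears a hydrogen and N1, and N1 bears a hydrogen and a methyl group. In this class two molecules meet at the saddle point; its barriers here are measured from the separated molecules, at B3LYP-D3(BJ)/def2-SVP, gas phase, on that level's own geometries and harmonic frequencies. Zero-point energy is what a molecule's vibrations keep at absolute zero; a barrier takes in its change from starting point to saddle point. A correction of +0.2 kcal/mol leads from this step's barrier of 91.6 kcal/mol in electronic energy to 91.8 kcal/mol with zero-point energy. 44 of this class's steps give a median correction of +0.7 kcal/mol; their middle four fifths span 0.0 kcal/mol to +1.3 kcal/mol; the step told here lies inside that range. For a further step of the class: its electronic barrier plus 0.7 kcal/mol, margin 0.7 kcal/mol: enough in at least four of five counted steps. This step's own sum, 92.3 kcal/mol, misses the computed 91.8 kcal/mol by 0.5 kcal/mol: inside the margin.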